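Start with what sits on the reacting atoms in `C[N:8](C)[C@:6]1(CC2CCC2)[N:2]=[N:5]1>>C[N:8](C)[C:6]CC1CCC1.[N:2]#[N:5]`, and you will see C6 carrying two groups beyond its two ring nitrogens. One is a dimethylamino group, attached through N8. The other is a cyclobutylmethyl group, attached through its methylene carbon, with the four-membered ring one atom away from C6. The step drawn here, read from left to right, is a loss of dinitrogen from a diazirine to a carbene. What is the reactant, then? It is `C[N:8](C)[C:6]1(CC2CCC2)[N:2]=[N:5]1`, a molecule built around a ring of three atoms: C6, N2 and N5. N2 and N5 are joined by a double bond inside that ring, and each of them is bonded to C6 by a single bond. C6 has four bonds and no hydrogen: one to N2, one to N5, one to N8 and one to the methylene carbon. N8 bears two methyl groups as well as C6. And the other side of the arrow? You find two molecules there, `C[N:8](C)[C:6]CC1CCC1` and `[N:2]#[N:5]`, so the step has one reactant and two products. Which bonds change? Two bonds break, C6-N2 and C6-N5, and the ring opens. N2-N5 rises to a triple bond, and this pair of atoms leaves as dinitrogen, a molecule of its own. What does C6 bear in the product? It has two bonds, one to N8 and one to the methylene carbon, and it is the carbene centre. What about the rest of the molecule? Look at the cyclobutane ring: its four carbons are drawn unchanged on both sides, and so are the methylene carbon and the two methyl groups. Barriers from the reactant at its lowest located minimum, in electronic energy, in the gas phase, on geometries optimised at B3LYP-D3(BJ)/def2-SVP. From B3LYP-D3(BJ)/def2-SVP to B3LYP-D3(BJ)/def2-TZVP this step's barrier goes from 17.2 kcal/mol to 13.5 kcal/mol: by -3.7 kcal/mol. Among the 56 steps of its class computed alike the median move is -4.4 kcal/mol; between -5.3 kcal/mol and -3.3 kcal/mol lie eight of ten: this step lies inside that span. The barrier at B3LYP-D3(BJ)/def2-SVP with the class's median added came within 1.1 kcal/mol of the barrier at B3LYP-D3(BJ)/def2-TZVP in eight of ten or more of these steps: allow for as much on a next step of the class. For this step too the sum came within the allowance: 12.8 kcal/mol, 0.7 kcal/mol from its barrier at B3LYP-D3(BJ)/def2-TZVP; without the median added the miss is 3.7 kcal/mol; this step is one of the 56 steps counted.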